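`C[c:8]1[n:9][n:7][cH:5][n:10][n:3]1.O=C(C(F)(F)F)[CH:6]=[CH2:4]`

C8-C6 and C5-C4: those are the two bonds you have to make in this step, and you can find both in the reaction as drawn, `C[c:8]1[n:9][n:7][cH:5][n:10][n:3]1.O=C(C(F)(F)F)[CH:6]=[CH2:4]>>C[C@@:8]12[N:9]=[N:7][C@@H:5]([N:10]=[N:3]1)[CH2:4][C@H:6]2C(=O)C(F)(F)F`. As drawn, from left to right, this step is a Diels-Alder reaction of an azine with an alkene.

So what are you looking at? On the left stands `C[c:8]1[n:9][n:7][cH:5][n:10][n:3]1`, a ring of six atoms, four of them nitrogen and two of them carbon. Walk round it with the labels: C8, N9, N7, C5, N10, N3, and back to C8. The two carbons stand opposite each other, and each has two ring nitrogens as neighbours: C8 lies between N9 and N3, C5 between N7 and N10. What does each of these carbons carry? C8 bears a methyl group, and C5 bears one hydrogen.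

The partner is `[CH2:4]=[CH:6]C(=O)C(F)(F)F`, a vinyl ketone. Its carbon-carbon double bond runs between C6 and C4. C4 is a plain methylene end, with two hydrogens. C6 carries one hydrogen and the carbonyl group, and the carbonyl carbon in turn holds a trifluoromethyl group.

Which end goes where? C8, the carbon with the methyl group, is joined to C6, the carbon with the carbonyl group, and C5 is joined to the methylene end C4.

And the other bonds? As drawn, none of them breaks outright; they change order. C6-C4 drops to a single bond. In the ring, C8-N3, C8-N9, N10-C5 and N7-C5 each drop to a single bond. N3-N10 rises to a double bond, and so does N9-N7.

Now look at the product, `C[C@:8]12[N:9]=[N:7][C@H:5]([CH2:4][C@H:6]1C(=O)C(F)(F)F)[N:10]=[N:3]2`. Every atom of both partners is still there. C8 and C5 are now bridgeheads, and three bridges of two atoms link them: N9 and N7, N3 and N10, C6 and C4. Any two of these bridges, with C8 and C5, make a ring of six atoms. C8 has kept its methyl group and C5 its hydrogen, and each of the two now has four single bonds. C4 is a methylene group between C5 and C6, and C6 still carries the carbonyl group with its trifluoromethyl group.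

Counted from the complex of the two partners, the energies are electronic, at B3LYP-D3(BJ)/def2-SVP in the gas phase; how far a bond has come is measured by the share made of its change in Wiberg bond order from end to end of the path. This step's barrier is 17.8 kcal/mol and its reaction energy -9.3 kcal/mol. The saddle point in numbers: C8-C6 2.28 Å (bond order 0.29) and C5-C4 2.01 Å (bond order 0.45). The 210 steps of its class, computed alike, have a median of 42% for how far the two forming bonds have come at the saddle point, and eight of ten lie between 39% and 44%; here it is 40% on the mean: this step lies at the lower edge of that span, within a point of its end. Of these steps the half with a reaction energy of -7.0 kcal/mol or under has its saddle points at a median of 41%, the other half at 43%: in this class the bonds have come less far at the saddle points of the more downhill steps; this step is of the more downhill half. Its class beside two others computed alike, in the order of their median reaction energies; each gives that median and the median of how far the bonds have come at the saddle points: a 1,3-dipolar cycloaddition of a nitrile imine to an alkyne, 149 steps: -107.9 kcal/mol, 15%; a 6 pi electrocyclic ring closure, 174 steps: -22.7 kcal/mol, 40%; this step's class, 210 steps: -7.0 kcal/mol, 42%. In this step's class the bonds have come within 3 points of the class's median in eight of ten or more of the steps: so much to allow for on a next step of the class; less far the more downhill that next step is. For steps of this kind the more reliable ωB97M-V/def2-TZVP puts the reaction energy about 6 kcal/mol lower than B3LYP-D3(BJ)/def2-SVP does, which would make it about -15 kcal/mol for this step. At ωB97M-V/def2-TZVP the median reaction energy for this step's class would be about -13 kcal/mol in place of -7.0 kcal/mol.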